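The forecaster could see the structures and the bonds that change, and it knew the level and the medium. The energies, lengths and charges of the calculation stayed hidden from it. Its whole material was the labelled step `CCC(=O)[C@:4](CC)([C:2](=[O:6])[O-:1])[N+:7](=O)[O-]>>CCC(=O)[C:4](CC)=[N+:7]([O-])[O-].[C:2](=[O:6])=[O:1]`

As drawn, from left to right, this step is a loss of carbon dioxide from a nitroacetate anion.

What can be read off the drawing? C4 carries four groups: the carboxylate through C2, an ethyl group, a propanoyl group and the nitro group through N7. C2-C4 breaks and carbon dioxide leaves. C4-N7 rises to a double bond in the drawn product, where N7 has two oxygens with a negative charge each. On the other side, O1-C2 rises to a double bond in the drawn carbon dioxide.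

How easy should that departure be? The forecaster reasoned that the electron pair left on C4 would pass to the nitro group. It argued that the nitro group and the ketone should both spread the new negative charge, the ketone oxygen in part. It thought the charge would move from the carboxylate onto the nitro oxygens, and it expected the medium to levy no great penalty. It expected an easy departure of carbon dioxide.

Where should the transition state lie? The forecaster reasoned that an exothermic step with a good leaving fragment should reach it at a central point of the path. It expected a stretched C2-C4 there, and it guessed one value for that distance and one for the barrier.

What does the calculation hold for the breaking bond? The transition state has a single imaginary frequency of 344i cm-1. The optimised structures have a C2-C4 distance of 1.60 Å at the reactant end of the path and a C2-C4 distance of 2.06 Å at the transition state. The forecast of 2.10 Å for C2-C4 proved 0.04 Å too long, which counts as a hit.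

How high is the barrier? The setting, unless another is named: electronic energy, ωB97M-V/def2-TZVP//B3LYP-D3(BJ)/ma-def2-SVP (with p functions on hydrogen), a conductor-like polarizable continuum model of water, with a barrier measured from the minimum at the reactant end of the path; the geometries were optimised in that medium too. The climb comes out as a 9.2 kcal/mol barrier above the minimum at the reactant end of the path, in electronic energy at ωB97M-V/def2-TZVP//B3LYP-D3(BJ)/ma-def2-SVP (with p functions on hydrogen) in a conductor-like polarizable continuum model of water. The blind forecast of 17.0 kcal/mol for the barrier in electronic energy above the minimum at the reactant end of the path at ωB97M-V/def2-TZVP//B3LYP-D3(BJ)/ma-def2-SVP (with p functions on hydrogen) in a conductor-like polarizable continuum model of water proved 7.8 kcal/mol too high. The balance of the step is a reaction energy that comes to -1.2 kcal/mol between the minima at the two ends of the path, in electronic energy at ωB97M-V/def2-TZVP//B3LYP-D3(BJ)/ma-def2-SVP (with p functions on hydrogen) in a conductor-like polarizable continuum model of water.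

What happens to the charge on the two carbons of the breaking bond? By bond order is meant the Wiberg bond order in the IAO basis, by charge the IAO charge, at B3LYP-D3(BJ)/ma-def2-SVP (with p functions on hydrogen). The calculation assigns a charge of 0.52 e on C2 at the reactant end of the path and then a charge of 0.58 e on C2 at the transition state. Its partner across the bond shows a charge of -0.03 e on C4 at the reactant end of the path and then a charge of -0.10 e on C4 at the transition state.

How far have the bonds come at the saddle point? The two bonds at C4 stand at a bond order of 0.38 for C2-C4 and a bond order of 1.05 for C4-N7. The two carbon-oxygen bonds of the departing group stand at a bond order of 1.72 for O1-C2 and a bond order of 1.71 for C2-O6. C2-C4 has made 54% of its change in bond order. The blind forecast that the transition state would be central holds: the saddle point is central.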